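`COC[CH2:6][OH:9].C1CC([N:4]=[CH2:3])C1>>COC[CH:6]=[O:9].C1CC([NH:4][CH3:3])C1`

`COC[CH2:6][OH:9].Clc1cccc([N:4]=[CH2:3])c1>>COC[CH:6]=[O:9].Clc1cccc([NH:4][CH3:3])c1`

As drawn, from left to right, either reaction is an uncatalysed transfer of two hydrogens from an alcohol to an imine.

What stays the same in the cyclobutyl member and the 3-chlorophenyl member: the alcohol and the reacting part of the imine. The alcohol has a methoxy group on the carbon next to C6. C6 bears H6 and O9, and O9 bears H9. In the imine, the methylene end C3 is double-bonded to N4. The bond changes are shared by both members: H6-C3 and H9-N4 form, while H6-C6 and O9-H9 break. C6-O9 rises to a double bond and C3-N4 drops to a single bond.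

The one group that is changed sits directly on N4, an atom that gains a bond. The cyclobutyl member has a saturated four-membered carbon ring there. The 3-chlorophenyl member has a six-membered benzene ring, with chlorine at the meta position relative to the point of attachment. No bond in either ring, and none to the chlorine, forms or breaks.

Products: the alcohol becomes an aldehyde, with the methoxy group in place and C6 as the carbonyl carbon. The imine becomes a secondary amine in each member: N4 bears the former H9, the changed group and C3, and C3 is now a methyl carbon carrying the former H6.

The barriers are given in electronic energy, all of them at B3LYP-D3(BJ)/def2-SVP; at 1.0 kcal/mol or less a gap counts as too close to call; either member's barrier starts from the separated molecules; the geometries come from the gas phase for both media.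

In the gas phase the calculation gives 18.8 kcal/mol for the cyclobutyl member and 17.5 kcal/mol for the 3-chlorophenyl member; the 3-chlorophenyl member's is the lower by 1.3 kcal/mol.

The cyclobutyl member's barrier stands at 19.1 kcal/mol and the 3-chlorophenyl member's at 18.2 kcal/mol in a conductor-like polarizable continuum model of toluene; with 0.9 kcal/mol between the two, the barriers are too close to call.

Set against the gas phase, the conductor-like model of toluene moves the cyclobutyl member's barrier by +0.3 kcal/mol and the 3-chlorophenyl member's by +0.7 kcal/mol; taken as the 3-chlorophenyl member's barrier less the cyclobutyl member's, the gap is -1.3 kcal/mol in the gas phase and -0.9 kcal/mol in the conductor-like model of toluene, a move of 0.4 kcal/mol.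

With 192 pairs of 189 reactions of this class counted, a barrier's move has a median size of 0.8 kcal/mol, a gap's move one of 0.2 kcal/mol, and eight of ten gaps move by no more than 0.4 kcal/mol; taken over the 103 pairs whose gap is called in the gas phase: the same order in the conductor-like model of toluene in 88, the other order in none, too close to call in 15; this pair is one of those counted.

If a further pair of this class is in question, the gap in the gas phase carries over to the conductor-like model of toluene as it is, within 0.4 kcal/mol in eight cases of ten; a barrier by itself moves by 0.8 kcal/mol in the median, at least twice as far as a gap (0.2 kcal/mol); what is counted is what the change of medium does to a pair's gap, not the error of the continuum model.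

For this pair the gap's move is 0.4 kcal/mol: within the 0.4 kcal/mol that covers eight cases of ten; the pair's order, called in the gas phase, comes too close to call in the conductor-like model of toluene.

How often such an estimate holds was counted on some computed cases of the class; for further cases it may hold less often.

On the same geometries the more reliable ωB97M-V/def2-TZVP gives gas-phase barriers of 30.3 kcal/mol for the cyclobutyl member and 28.8 kcal/mol for the 3-chlorophenyl member.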